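The 2-pyridyl member: `C[Si](C)(C)[C@@H:6]1[C:9](=O)[CH:7]=[C:4]1c1ccccn1>>C[Si](C)(C)/[CH:6]=[C:4](\c1ccccn1)[CH:7]=[C:9]=O`. The methoxymethyl member: `COC[C:4]1=[CH:7][C:9](=O)[C@@H:6]1[Si](C)(C)C>>COC/[C:4]([CH:7]=[C:9]=O)=[CH:6]\[Si](C)(C)C`.

The pair shown is made of two reactions of a single class: from left to right as drawn, an electrocyclic ring opening of a cyclobutenone to a vinylketene each time.

What stays the same in both: the labelled skeleton, with a trimethylsilyl group on C6 and an oxygen on C9. Each left-hand side is a cyclobutenone, a four-membered ring with a ketone in it. Ring order: C4, C7, C9, C6, back to C4. C4 and C7 share the ring double bond, C9 is the carbonyl carbon, and C6 is the stereocentre, carrying one hydrogen besides the silyl group. On each right-hand side the labelled skeleton is an open chain: C6 and C4 make up a vinyl unit, and C7, C9 and the oxygen make up a ketene. C9-C6 is lost, the one bond that breaks. C4-C6 rises to a double bond. C9-C7 rises to a double bond. C7-C4 drops to a single bond.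

The one thing changed from one member to the other is the group on C4. In the 2-pyridyl member it is a pyridine ring, joined to C4 through the ring carbon next to the nitrogen. In the methoxymethyl member it is a methylene carbon bearing a methoxy group, with the oxygen two bonds away from C4. On both sides of both reactions the group sits directly on C4, an atom whose bonds change: a ring member on the left, the chain carbon between C6 and C7 on the right.

The same structures, those optimised in the gas phase, are used in both media; the level B3LYP-D3(BJ)/def2-SVP and electronic energy are common to the four reaction energies; for both members the reaction energy is taken between the reactant and the product, each at its lowest located minimum, right-hand side less left-hand side; lower means more negative or less positive, and a lower member is named only where the two differ by more than 1.0 kcal/mol.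

In the gas phase, 0.8 kcal/mol is computed as the reaction energy of the 2-pyridyl member, -3.8 kcal/mol as that of the methoxymethyl member: the methoxymethyl member is lower in reaction energy by 4.6 kcal/mol.

Taken in a conductor-like polarizable continuum model of acetonitrile, the reaction energy is 2.9 kcal/mol in the 2-pyridyl member's case and -2.0 kcal/mol in the methoxymethyl member's: a difference of 4.9 kcal/mol, and the methoxymethyl member lies lower.

The methoxymethyl member's reaction energy less the 2-pyridyl member's equals the energy of an exchange on paper, in which the methoxymethyl member's reaction runs forwards and the 2-pyridyl member's backwards.

Between the gas phase and the conductor-like model of acetonitrile the shifts in reaction energy are +2.1 kcal/mol for the 2-pyridyl member, +1.8 kcal/mol for the methoxymethyl member; the difference reads -4.6 kcal/mol in the gas phase and -4.9 kcal/mol in the conductor-like model of acetonitrile and so changes by 0.3 kcal/mol.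

For 275 pairs from 256 reactions of the class, a pair's difference changes by a median of 0.5 kcal/mol, against 1.8 kcal/mol for a reaction energy alone, both as sizes; in eight pairs out of ten the change is 1.0 kcal/mol or less; ranking is possible in the gas phase for 198 pairs: in the conductor-like model of acetonitrile the ranking comes out the same in 184, opposite in none, too close to call in 14; this pair was itself counted.

If the pair is a new one of this class, estimate the difference in the conductor-like model of acetonitrile by the one in the gas phase; eight times out of ten the two lie within 1.0 kcal/mol; in 184 of the 198 ranked pairs the lower member stays the same; the 0.5 kcal/mol of a difference compares with 1.8 kcal/mol for a reaction energy on its own: at least double; the accuracy of the continuum model is not what these counts test.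

For this pair the rule is off by 0.3 kcal/mol, a miss within the 1.0 kcal/mol that covers eight pairs in ten; the methoxymethyl member stays the lower member, in the gas phase and in the conductor-like model of acetonitrile.

How often such an estimate holds was counted on some computed cases of the class; for further cases it may hold less often.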